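Which bonds change in the reaction `Br[C:4]#[N+:6][O-:9].COC(=O)[C:1]#[N:3]>>COC(=O)[c:1]1[o:9][n:6][c:4](Br)[n:3]1`, between which atoms, and how high is its barrier?

The bonds change in a ring of five atoms: at the saddle point the reacting atoms C1, N3, C4, N6 and O9 form this ring. As drawn, from left to right, this step is a 1,3-dipolar cycloaddition of a nitrile oxide to a nitrile.

The nitrile oxide `[O-:9][N+:6]#[C:4]Br` brings three of these atoms: C4, N6 and O9. C4 bears a bromine atom and is joined to N6 by a triple bond. N6 carries a formal positive charge and is joined by a single bond to O9, which carries a formal negative charge. The nitrile `COC(=O)[C:1]#[N:3]` brings the other two reacting atoms, C1 and N3, joined to each other by a triple bond. N3 is the terminal atom of that nitrile and bears no substituent. C1 bears the ester group, a methyl ester attached through its carbonyl carbon.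

Two bonds form. C4-N3 joins the carbon of the nitrile oxide to the nitrogen of the nitrile, and O9-C1 joins the oxygen of the nitrile oxide to the carbon of the nitrile. Written with localised bonds, the product has a double bond at C4-N6, a triple bond in the nitrile oxide, and a double bond at N3-C1, a triple bond in the nitrile. N6-O9 is drawn as a single bond on both sides of the arrow.

What is new in the product `COC(=O)[c:1]1[n:3][c:4](Br)[n:6][o:9]1` is a five-membered ring holding one oxygen, two nitrogens and two carbons. In it C4 bears the bromine atom, C1 bears the ester group, and the formal charges of the nitrile oxide are gone.

B3LYP-D3(BJ)/def2-SVP for energies, geometries and harmonic frequencies alike, ideal gases at 298.15 K and 1 atm each; in this class two molecules meet at the saddle point, and barriers count from the separated molecules. A Gibbs free energy of activation adds to the electronic barrier the changes in zero-point energy, thermal enthalpy and, times minus the temperature, entropy. 7.4 kcal/mol in electronic energy, 19.4 kcal/mol in free energy: a correction of +12.0 kcal/mol. The entropy term alone comes to +12.2 kcal/mol: at the saddle point two molecules move as one unit, and free motion has turned into vibration. In the 56 reactions counted for this class the median correction is +12.7 kcal/mol, four in five from +11.7 kcal/mol to +13.6 kcal/mol; here it lies inside that range. Among these reactions a correction of +12.7 kcal/mol brought the electronic barrier to the one in free energy, within a margin of 1.0 kcal/mol, in at least four cases in five. For this reaction the sum is 20.1 kcal/mol, the computed barrier 19.4 kcal/mol: a gap of 0.7 kcal/mol, inside the margin.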